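`CO/[C:5]([CH:4]=[CH2:6])=[CH:3]/[C:1](C)=[C:9]=O`

At the reactant end of the path lies an open chain, with C9 at one end and C6 at the other. The reaction as drawn is `CO/[C:5]([CH:4]=[CH2:6])=[CH:3]/[C:1](C)=[C:9]=O>>CO[C:5]1=[CH:4][CH2:6][C:9](=O)[C:1](C)=[CH:3]1`. As drawn, from left to right, this step is a six-electron ring closure of a dienylketene to a cyclohexa-2,4-dienone.

Read the reactant along its chain. C6 is a methylene carbon, double-bonded to C4, which carries one hydrogen. C4 is joined to C5, and C5 bears the methoxy group and is double-bonded to C3, which also carries one hydrogen. C3 is joined to C1, which bears the methyl group. C1 is double-bonded to C9, and C9 is double-bonded to the oxygen, so C1, C9 and the oxygen make up the ketene unit. In this drawing C9 and C6 are linked only through C4, C5, C3 and C1.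

The product as drawn holds a six-membered ring. Going round it from C5, the atoms are C4, C6, C9, C1 and C3, and then C5 again. C9-C6 forms and closes the ring, and no bond breaks. C1-C3 rises to a double bond, and C5-C4 rises to a double bond. C9-C1 drops to a single bond, C3-C5 drops to a single bond, and C4-C6 drops to a single bond. The carbon-oxygen bond on C9 is drawn double on both sides, and the methoxy and methyl groups stay on C5 and C1.

Unless something else is named, an energy here is an electronic energy at B3LYP-D3(BJ)/def2-SVP in the gas phase and a barrier is counted from the minimum at the reactant end of the path. The bond orders are of Wiberg's kind, in the IAO basis. How far apart do C9 and C6 stand near the start of the stretch in which the bonds change? Once 3% of the stretch of the path in which the bonds change lies behind, the electronic energy at B3LYP-D3(BJ)/def2-SVP in the gas phase has come to 3.8 kcal/mol above the minimum at the reactant end of the path; C9-C6 measures 2.60 Å (bond order 0.06).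

Where does the transition state lie? The transition state lies at 41% of the stretch of the path in which the bonds change.

How high is the transition state? The computed climb is an 8.4 kcal/mol barrier in electronic energy above the minimum at the reactant end of the path at B3LYP-D3(BJ)/def2-SVP in the gas phase. Beside it stands a 12.8 kcal/mol barrier in electronic energy above the minimum at the reactant end of the path at ωB97M-V/def2-TZVP//B3LYP-D3(BJ)/def2-SVP in the gas phase.

How far has C9-C6 come at the transition state? Early or late is judged here by the bond order: the forming bond has come 28% of its way at the transition state (early under 40%, late over 60%), which makes it early; the place on the way, in per cent of the stretch, is a second measure.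

At which place in the stretch does C9-C6 pass the middle of its change? C9-C6 reaches half of its change at 56% of the stretch of the path in which the bonds change. Along the path the bonds change in one stage.

What does C9-C6 measure near the far end of the stretch, and what is the energy there? Once 96% of the stretch of the path in which the bonds change lies behind, the electronic energy at B3LYP-D3(BJ)/def2-SVP in the gas phase has come to 20.4 kcal/mol below the minimum at the reactant end of the path; C9-C6 measures 1.65 Å (bond order 0.91). The point at 96% of that stretch is not the path's end: its energy stands 11.3 kcal/mol above the minimum at the product end of the path. The calculation gives a reaction energy of -31.7 kcal/mol in electronic energy between the minima at the two ends of the path at B3LYP-D3(BJ)/def2-SVP in the gas phase.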